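In `CO[C:6](=[O:1])[N-:5][N+:7]#[C:2]C1CCC1>>CO[c:6]1[o:1][c:2](C2CCC2)[n:7][n:5]1`, a methoxy group sits on C6 and a cyclobutyl group on C2. As drawn, from left to right, this step is a ring closure of an N-acyl nitrile imine to a 1,3,4-oxadiazole. The ring closes through the carbonyl oxygen of the alkoxycarbonyl group on nitrogen, not through that group's alkoxy oxygen. The reactant is an open chain running from O1 through C6, N5 and N7 to C2. O1 is the carbonyl oxygen, joined to C6 by a double bond. N5 bears a formal negative charge and is singly bonded to C6 and to N7. N7 bears a formal positive charge and is triply bonded to C2. The two formal charges cancel, and the reactant is neutral overall. The product is a five-membered ring of O1, C6, N5, N7 and C2, and it carries no formal charges. One new bond closes this ring: C2-O1 forms, joining the carbon of the triple bond to the carbonyl oxygen. C6-O1 drops to a single bond. N5-C6 rises to a double bond. C2-N7, a triple bond in the reactant, is a double bond in the product when the ring is written with localised bonds. O1 ends up between C2 and C6. Barriers are told in electronic energy, at B3LYP-D3(BJ)/def2-SVP; every structure stays as optimised in the gas phase; a solvent model changes the energy alone; the zero of every barrier is the reactant at its lowest located minimum. This step's barrier is 11.5 kcal/mol in the gas phase and 12.8 kcal/mol in a conductor-like polarizable continuum model of acetonitrile, and the shift is +1.3 kcal/mol. Looking at all 134 counted steps of this class, this change of medium moves the barrier by +1.5 kcal/mol in the median; +0.6 kcal/mol to +1.9 kcal/mol covers eight of ten steps; this step is one of the counted; it lies within that span. Turning to a further step of this class, the class's rule gives that step's barrier in the conductor-like model of acetonitrile as the one in the gas phase plus 1.5 kcal/mol, plus or minus 0.9 kcal/mol (so far does the span reach from its median); what the margin covers is the shift's spread among the counted steps, not a model's error; more than half of the median shift is margin here (0.9 kcal/mol of 1.5 kcal/mol): the direction carries to a further step, the size much less so. For the step at hand, 11.5 kcal/mol plus 1.5 kcal/mol gives 13.0 kcal/mol, while the conductor-like model of acetonitrile gives 12.8 kcal/mol, so that 0.2 kcal/mol lies between the two, inside the margin; had nothing been added, 1.3 kcal/mol would lie between the two.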